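Which groups sit on or next to the reacting atoms? The reaction as drawn is `C1CC1[C:5]([CH:1]=[CH2:6])=[CH2:7].N#C[C:4]#[C:9]C#N>>N#C[C:4]1=[C:9](C#N)[CH2:7][C:5](C2CC2)=[CH:1][CH2:6]1`. The step drawn here, read from left to right, is a Diels-Alder reaction with an alkyne as the dienophile.

What is the diene? It is `[CH2:6]=[CH:1][C:5](=[CH2:7])C1CC1`, a chain of four carbons in the order C7, C5, C1, C6. C5-C7 and C1-C6 are its double bonds, and the single bond C1-C5 joins them. Both ends of the chain, C6 and C7, are methylene groups with no substituent. A cyclopropyl group stands on the inner carbon C5, next to C7. The other inner carbon, C1, carries one hydrogen and stands next to C6.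

What is the alkyne? It is `N#C[C:4]#[C:9]C#N`. Its triple bond C4-C9 joins two carbons, and each of them carries one cyano group. As drawn, the two ends of this molecule are alike.

Which bonds form? There are two new bonds: C6-C4 forms between a methylene end and one alkyne carbon, and C7-C9 forms between the other methylene end and the other alkyne carbon.

What happens to the bonds already there? C1-C5 rises to a double bond. C6-C1 drops to a single bond, and C5-C7 drops to a single bond. The triple bond C4-C9 becomes a double bond. At the transition state the reacting atoms form a ring of six atoms.

What is new in the product? `N#C[C:4]1=[C:9](C#N)[CH2:7][C:5](C2CC2)=[CH:1][CH2:6]1` holds a new six-membered carbon ring. C4 and C9 each bear a cyano group on the ring double bond, C5 bears the cyclopropyl group on the other, and C6 and C7 are ring methylene groups.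

Both barriers are electronic energies in the gas phase, counted from the separated molecules, on geometries from B3LYP-D3(BJ)/def2-SVP. This step's barrier reads 8.8 kcal/mol at B3LYP-D3(BJ)/def2-SVP and 13.9 kcal/mol at ωB97M-V/def2-TZVP, a move by +5.1 kcal/mol. That move has a median of +5.5 kcal/mol in its class (78 steps computed alike) and runs from +3.9 kcal/mol to +7.8 kcal/mol in eight of ten: this step lies inside that span. What to allow for on a next step of this class computed alike: 2.3 kcal/mol around the barrier at B3LYP-D3(BJ)/def2-SVP with the class's median added, as in eight of ten or more of these steps. For this step too the sum came within the allowance: 14.3 kcal/mol, 0.4 kcal/mol from its barrier at ωB97M-V/def2-TZVP; without the median added the miss is 5.1 kcal/mol; this step is itself among the 78 steps counted.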